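The bonds to be made and broken can be read from the reaction as drawn, `C[CH:4]=[N+:5]=[N-:2].CCOC(=O)[C:7]#[CH:1]>>CCOC(=O)[C:7]1=[CH:1][C@@H:4](C)[N:5]=[N:2]1`. Two bonds form. C4-C1 joins the diazo carbon to the terminal alkyne carbon, and N2-C7 joins the terminal nitrogen to the alkyne carbon that bears the ester group. Nothing is drawn as broken outright; what gives way is multiple bonding. C4-N5 drops to a single bond, and C1-C7 drops to a double bond. The product is a ring of five atoms, with the methyl group on C4 and the ester group on C7.

As drawn, from left to right, this step is a 1,3-dipolar cycloaddition of a diazo compound to an alkyne.

At the saddle point the reacting atoms form a ring of five atoms. That saddle point and the minima on both sides were optimised at B3LYP-D3(BJ)/def2-SVP, and every other level is a single point on those geometries. How high does each level place this saddle point? How far does each number stand from the value at the level of the geometries? And what reaction energy goes with each level?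

Energies are given in electronic energy at B3LYP-D3(BJ)/def2-SVP in the gas phase and a barrier is counted from the separated molecules, unless something else is named. The level of the geometries itself gives a barrier that comes to 4.9 kcal/mol in electronic energy above the separated molecules at B3LYP-D3(BJ)/def2-SVP in the gas phase. Its basis set stays in place for the next two single points. The first of them gives a barrier that comes to 4.0 kcal/mol in electronic energy above the separated molecules at PBE0-D3(BJ)/def2-SVP//B3LYP-D3(BJ)/def2-SVP in the gas phase. The second gives a barrier that comes to 8.1 kcal/mol in electronic energy above the separated molecules at ωB97X-D/def2-SVP//B3LYP-D3(BJ)/def2-SVP in the gas phase. Then the basis set changes, for two further single points. One of them gives a barrier that comes to 8.5 kcal/mol in electronic energy above the separated molecules at ωB97X-D/6-311+G(d,p)//B3LYP-D3(BJ)/def2-SVP in the gas phase. The other gives a barrier that comes to 7.6 kcal/mol in electronic energy above the separated molecules at M06-2X/6-311+G(d,p)//B3LYP-D3(BJ)/def2-SVP in the gas phase. A third basis set closes the row, with a barrier that comes to 8.3 kcal/mol in electronic energy above the separated molecules at ωB97M-V/def2-TZVP//B3LYP-D3(BJ)/def2-SVP in the gas phase.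

Now the reaction energies, in the same order. The level of the geometries gives a reaction energy that comes to -59.4 kcal/mol in electronic energy between the separate, relaxed molecules of the two sides at B3LYP-D3(BJ)/def2-SVP in the gas phase. The next single point gives a reaction energy that comes to -68.3 kcal/mol in electronic energy between the separate, relaxed molecules of the two sides at PBE0-D3(BJ)/def2-SVP//B3LYP-D3(BJ)/def2-SVP in the gas phase. After it stands a reaction energy that comes to -65.5 kcal/mol in electronic energy between the separate, relaxed molecules of the two sides at ωB97X-D/def2-SVP//B3LYP-D3(BJ)/def2-SVP in the gas phase. With the second basis set the calculation has a reaction energy that comes to -62.6 kcal/mol in electronic energy between the separate, relaxed molecules of the two sides at ωB97X-D/6-311+G(d,p)//B3LYP-D3(BJ)/def2-SVP in the gas phase. Its partner on that basis set has a reaction energy that comes to -60.3 kcal/mol in electronic energy between the separate, relaxed molecules of the two sides at M06-2X/6-311+G(d,p)//B3LYP-D3(BJ)/def2-SVP in the gas phase. The row ends with a reaction energy that comes to -62.6 kcal/mol in electronic energy between the separate, relaxed molecules of the two sides at ωB97M-V/def2-TZVP//B3LYP-D3(BJ)/def2-SVP in the gas phase.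

That leaves the distance of each barrier from the value at the level of the geometries, taken once more in the same order. To begin with, going from B3LYP-D3(BJ)/def2-SVP to PBE0-D3(BJ)/def2-SVP//B3LYP-D3(BJ)/def2-SVP, in electronic energy in the gas phase, moves the barrier, counted from the separated molecules, by 0.9 kcal/mol: the two values count as about the same. Next, going from B3LYP-D3(BJ)/def2-SVP to ωB97X-D/def2-SVP//B3LYP-D3(BJ)/def2-SVP, in electronic energy in the gas phase, raises the barrier, counted from the separated molecules, by 3.2 kcal/mol. For the second basis set, going from B3LYP-D3(BJ)/def2-SVP to ωB97X-D/6-311+G(d,p)//B3LYP-D3(BJ)/def2-SVP, in electronic energy in the gas phase, raises the barrier, counted from the separated molecules, by 3.6 kcal/mol. On that basis set again, going from B3LYP-D3(BJ)/def2-SVP to M06-2X/6-311+G(d,p)//B3LYP-D3(BJ)/def2-SVP, in electronic energy in the gas phase, raises the barrier, counted from the separated molecules, by 2.7 kcal/mol. Finally, going from B3LYP-D3(BJ)/def2-SVP to ωB97M-V/def2-TZVP//B3LYP-D3(BJ)/def2-SVP, in electronic energy in the gas phase, raises the barrier, counted from the separated molecules, by 3.4 kcal/mol.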